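Take the drawing as it stands: `CCOC(=O)[C@@H:2](CO)[NH:1]C(=O)[C@@H](N)CC(=O)O.O=C1c2ccccc2C(=O)[N:3]1[O:9]>>CCOC(=O)[C:2](CO)[NH:1]C(=O)[C@@H](N)CC(=O)O.O=C1c2ccccc2C(=O)[N:3]1[OH:9]`. On the left is the substrate. Its C2 carries H2, the amide nitrogen N1, the ester group and a hydroxymethyl group, and the far end of the amide has a free amine and a carboxylic acid. Next to it is the phthalimide oxyl, where O9 is bonded to the ring nitrogen N3 and carries no hydrogen. On the right, the former H2 is bonded to O9, and C2 carries three groups and no hydrogen. The C2-H2 bond breaks and the H2-O9 bond forms.

In kind, the step is a hydrogen atom transfer to the phthalimide N-oxyl radical.

The forecaster saw the structures, the bonds that change, the method and what was asked, and no number. It reasoned that the transfer would be close to linear. The forecaster reasoned that the lone pair on N1 would donate and the ester carbonyl would withdraw. It expected a radical on C2 stabilised by both groups, and it thought the hydroxymethyl group would add a little more. The forecaster judged the C2-H2 bond to be considerably weaker than an ordinary tertiary one. It expected a moderately strong oxygen-hydrogen bond in the product, so the step should be mildly exothermic. The forecaster reasoned that the electrophilic oxyl should get some help from charge transfer at the saddle point, while the ester should partly oppose that help. It also expected the alignment of the amide and ester with the breaking bond to be only partly developed at the saddle point. The forecaster thought that contacts with the hydroxyl, acid or amine groups might stabilise the partners, and that they might be partly lost at the transition state. The forecaster concluded that the barrier would be typical for an oxyl radical removing a hydrogen, lowered somewhat by the exothermicity. For the geometry it expected a slightly early but nearly central transition state with a stretched C2-H2 bond. The forecaster reasoned that H2-O9 should be the shorter of the two there, since an oxygen-hydrogen bond should be intrinsically shorter than a carbon-hydrogen bond.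

Barriers count from the two partners' complex, in gas-phase electronic energy. The origin of both geometries and energies is OrbMol v2, which is a neural network potential. The potential mimics ωB97M-V/def2-TZVPD. Every electronic energy carries a correction from a small network trained on related steps at the potential's target DFT level.

The calculation places the step at an energy change of 1.1 kcal/mol between the minima at either end, the products staying together as one complex. At this level and between these minima the step is slightly uphill, so the guess of a mildly exothermic step did not hold. The climb comes out as a barrier of 22.7 kcal/mol. The blind forecast of 13.0 kcal/mol for the barrier lay 9.7 kcal/mol too low. The start is one located arrangement of the partners, in one conformer, which need not be the lowest.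

The bonds beside the transfer deserve a look as well. For the amide link on the radical carbon, the computed structures have C2-N1 of length 1.45 Å at the reactant end, a C2-N1 distance of 1.41 Å in the transition structure and a C2-N1 distance of 1.37 Å in the path's last minimum. For the nitrogen-oxygen link of the oxyl, they have N3-O9 at 1.25 Å at the start of the path, an N3-O9 distance of 1.32 Å in the transition state and an N3-O9 distance of 1.36 Å at the product end of the path.

Now the bond that has to break, C2-H2. The reactant has C2-H2 measuring 1.09 Å at the path's reactant end, and the transition state has C2-H2 of length 1.30 Å in the transition structure. The forecast of 1.29 Å for C2-H2 lay 0.01 Å too short.

Then comes the bond that has to form, H2-O9. The product has H2-O9 measuring 0.99 Å at the path's product end, and the transition state has H2-O9 at 1.25 Å at the transition state. The guess of 1.24 Å for H2-O9 came out 0.01 Å too short. Zero-point energy is left out of the electronic energies, and a hydrogen moves in this step. The drawing leaves out a hydrogen bond from the former H2 to a carbonyl oxygen (two bonds from C2), present at the end. A hydrogen bond that is not drawn joins a hydrogen on nitrogen that stays on its atom to a carbonyl oxygen (five bonds from N1) at all three points. Not drawn is a hydrogen bond at the saddle point and at the end, from a hydroxyl hydrogen that stays on its atom to a carbonyl oxygen (two bonds from N3).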